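`FC(F)[C:5]1=[C:9](c2ccccc2)[C@@H:8]2CC[C@H:6]1[C:2]2=[O:7]`

The forecaster pictured the ketone carbon C2 as a one-carbon bridge spanning C6 and C8. I write the step out as drawn before I think about it: `FC(F)[C:5]1=[C:9](c2ccccc2)[C@@H:8]2CC[C@H:6]1[C:2]2=[O:7]>>[O+:7]#[C-:2].FC(F)[C:5]1=[CH:6]CC[CH:8]=[C:9]1c1ccccc1`

I read the reactant. C2 carries O7 and is bonded to C6 and C8. A chain of two methylene carbons joins C6 and C8 on one side. On the other side they are joined through C5 and C9, which share the drawn double bond. C5 bears the difluoromethyl group. C9 bears the phenyl group. So the molecule holds a six-membered ring with the ketone bridge across it. On the right I find carbon monoxide and a six-membered ring with no bridge. Two bonds must break: C8-C2 and C6-C2. In the drawn product C8-C9 rises to a double bond, C5-C6 rises to a double bond, C2-O7 rises to a triple bond, and C9-C5 drops to a single bond.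

As drawn, from left to right, this step is a cheletropic loss of carbon monoxide from a cyclic ketone to a diene.

Now the forecast. I take it step by step. The forecaster reasoned that the driving force should be large. It thought that free carbon monoxide would be exceptionally stable. It argued that a conjugated diene extended by the phenyl group on C9 would add to that. The forecaster judged the step orbital-allowed, so the barrier should stand well below that of an ordinary carbon-carbon bond homolysis. The forecaster expected an early transition state that would resemble the reactant. The two breaking bonds were expected to differ. The forecaster argued that the substituents on the alkene would set them apart. Stretching C8-C2 would spread allylic character over C8, C9 and C5, with the phenyl group contributing little from the central position. Stretching C6-C2 would spread that character onto C9, where the phenyl group would conjugate strongly. The forecaster concluded that C6-C2 should be the longer bond at the transition state and that C8-C2 should be the shorter one.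

I commit to that and go to the calculation. I need a convention before any energy. Unless something else is named, an energy here is an electronic energy at ωB97M-V/def2-TZVP on geometries from B3LYP-D3(BJ)/def2-SVP in the gas phase, and a barrier is counted from the minimum at the reactant end of the path.

How high is the pass that C2 has to cross?

On the geometries optimised at B3LYP-D3(BJ)/def2-SVP, the saddle point's and those of the minima on both sides, the barrier in electronic energy above the minimum at the reactant end of the path in the gas phase comes to 35.8 kcal/mol at B3LYP-D3(BJ)/def2-SVP, 35.6 kcal/mol at B3LYP/6-31G(d), 35.9 kcal/mol at M06-2X/def2-TZVP, 43.5 kcal/mol at ωB97X-D/def2-SVP and 38.7 kcal/mol at ωB97M-V/def2-TZVP.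

The blind forecast of 16.0 kcal/mol for the barrier in electronic energy above the minimum at the reactant end of the path at ωB97M-V/def2-TZVP//B3LYP-D3(BJ)/def2-SVP in the gas phase lies 22.7 kcal/mol under the calculated value.

Does the path pause anywhere? The path has a single stage.

Now the geometry. I look at the two bonds that break. The bridge stands on a C8-C2 distance of 1.55 Å at the reactant end of the path and a C6-C2 distance of 1.55 Å. Then I meet a C8-C2 distance of 2.08 Å at the transition state. The forecast of 1.95 Å for C8-C2 is 0.13 Å shorter than the calculated value and counts as a hit. The partner bond shows a C6-C2 distance of 2.13 Å. The forecast of 2.15 Å for C6-C2 is 0.02 Å longer than the calculated value and counts as a hit. Side by side, C8-C2 at the transition state, 2.08 Å, is shorter than C6-C2, 2.13 Å.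

Length is one measure. I want a second one. The bond orders are of Wiberg's kind, in the IAO basis and the charges are IAO charges, at B3LYP-D3(BJ)/def2-SVP. For the two breaking bonds, the bond order of C8-C2 at the transition state, 0.41, and that of C6-C2, 0.37, are about the same. Now the ring that stays behind. It shows a C8-C9 bond order of 1.34 at the transition state, a C5-C6 bond order of 1.38 and a C9-C5 bond order of 1.33. The departing carbonyl has a C2-O7 bond order of 2.24.

Charge next. The leaving carbon gives C2 with a charge of 0.40 e at the reactant end of the path, then C2 with a charge of 0.19 e at the transition state. One bridgehead shows C8 with a charge of -0.16 e at the reactant end of the path, then C8 with a charge of -0.11 e at the transition state. Its counterpart shows C6 with a charge of -0.16 e at the reactant end of the path, then C6 with a charge of -0.10 e at the transition state.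

One question remains: how far has each breaking bond come? C8-C2 has made 56% of its change in bond order, and C6-C2 has made 59% of its change in bond order. On average the two breaking bonds stand at 57% of their change in bond order. C6-C2 and C8-C2 are about equally far along at the transition state.

That leaves the look of the transition state. The blind forecast that the transition state would be early does not hold: the transition state is central.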